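Start with the groups at the reacting atoms, read from the drawing: `[CH:5]#[N+:6][CH2-:3].CC(=O)OC[C:4]#[C:9]C>>CC(=O)OC[C:4]1=[C:9](C)[CH2:3][N:6]=[CH:5]1`. The step drawn here, read from left to right, is a 1,3-dipolar cycloaddition of a nitrile ylide to an alkyne. In the ylide `[CH:5]#[N+:6][CH2-:3]`, C5 is a carbon with one hydrogen, triple-bonded to N6, which carries the positive charge; N6 is singly bonded to C3, a methylene end with the negative charge. In the alkyne `CC(=O)OC[C:4]#[C:9]C`, C4 and C9 are joined by a triple bond. C4 carries a methylene group whose oxygen belongs to an acetate ester, and C9 carries a methyl group. The new bond C5-C4 forms between the hydrogen-bearing end of the ylide and the alkyne carbon on the ester side. The new bond C3-C9 joins the methylene end to the alkyne carbon with the methyl group. C4-C9 is a double bond in the product `CC(=O)OC[C:4]1=[C:9](C)[CH2:3][N:6]=[CH:5]1`, and the carbon-nitrogen triple bond of the ylide is a double bond there as well. The product is neutral, with a ring of five atoms: C4, C9, C3, N6 and C5. Barriers are heights above the separated molecules; no structure was relaxed in a solvent model: each such model acts on the gas-phase geometries as they are; the barriers told here are electronic energies, all at B3LYP-D3(BJ)/def2-SVP. From the gas phase to a conductor-like polarizable continuum model of toluene this step's barrier goes from 6.9 kcal/mol to 7.8 kcal/mol; the shift with the change of medium is +0.9 kcal/mol. Across the 305 steps counted in this class, eight of ten shifts lie from +0.6 kcal/mol to +1.4 kcal/mol, around a median of +1.0 kcal/mol; this step, itself counted, lies within that span. If a further step of this class is in question, the barrier in the gas phase plus 1.0 kcal/mol serves as the estimate of the one in the conductor-like model of toluene, in most cases within 0.4 kcal/mol, the farthest that the span runs from its median; no error of a continuum model is in that margin, only the spread of the shift. This step's barrier by the rule is 6.9 kcal/mol plus 1.0 kcal/mol, which is 7.9 kcal/mol; the barrier computed in the conductor-like model of toluene is 7.8 kcal/mol, so that 0.1 kcal/mol lies between the two, inside the margin; without the 1.0 kcal/mol of the rule the gap is 0.9 kcal/mol.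

How often such an estimate holds was counted on some computed cases of the class; for further cases it may hold less often.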